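Bonds first, in `c1ccc([C:7]2=[N:8][C@H:4](c3cccnc3)[CH2:9]2)cc1>>c1ccc([C:7](/[N:8]=[CH:4]\c2cccnc2)=[CH2:9])cc1`. C9-C4 has to break. C9-C7 rises to a double bond, N8-C4 rises to a double bond, and C7-N8 drops to a single bond. Reading the drawing: the small ring on the left has four atoms and contains one carbon-nitrogen double bond, and on the right that ring is gone and the chain is open. A phenyl ring stands on C7 and a pyridine ring on C4, on both sides of the arrow. C4 carries one hydrogen on both sides, and C9 carries two.

The step drawn here, read from left to right, is a four-electron ring opening of a 1-azetine.

So what does "the barrier" of this step mean? How high does the saddle point stand over the reactant? Does that height stay put when the kind of energy changes, or when the level changes on the same geometries? And where does the path end, compared with where it began?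

Convention for everything below: energies are given in electronic energy at ωB97M-V/def2-TZVP//B3LYP-D3(BJ)/def2-SVP in the gas phase, unless something else is named, and a barrier is counted from the reactant at its lowest located minimum. The ring opening faces a barrier of 39.9 kcal/mol in electronic energy above the reactant at its lowest located minimum at ωB97M-V/def2-TZVP//B3LYP-D3(BJ)/def2-SVP in the gas phase.

Now through the kinds of energy, same saddle point each time. With zero-point energy included, the calculation has a barrier of 38.0 kcal/mol in electronic energy with zero-point energy above the reactant at its lowest located minimum at ωB97M-V/def2-TZVP//B3LYP-D3(BJ)/def2-SVP in the gas phase. The enthalpy of activation is the enthalpy difference between the transition state and the reactant. For this step the enthalpy version is a barrier of 37.9 kcal/mol in enthalpy above the reactant at its lowest located minimum at ωB97M-V/def2-TZVP//B3LYP-D3(BJ)/def2-SVP in the gas phase. Free energy comes next, harmonic treatment first, with a barrier of 38.6 kcal/mol in free energy (harmonic, 1 atm) above the reactant at its lowest located minimum at ωB97M-V/def2-TZVP//B3LYP-D3(BJ)/def2-SVP in the gas phase. Treating the low modes differently gives a barrier of 38.3 kcal/mol in free energy (low modes after Grimme, 1 atm) above the reactant at its lowest located minimum at ωB97M-V/def2-TZVP//B3LYP-D3(BJ)/def2-SVP in the gas phase. Changing the standard state, the harmonic free energy comes to a barrier of 38.6 kcal/mol in free energy (harmonic, 1 M) above the reactant at its lowest located minimum at ωB97M-V/def2-TZVP//B3LYP-D3(BJ)/def2-SVP in the gas phase. With the low-mode treatment at that same standard state, the step shows a barrier of 38.3 kcal/mol in free energy (low modes after Grimme, 1 M) above the reactant at its lowest located minimum at ωB97M-V/def2-TZVP//B3LYP-D3(BJ)/def2-SVP in the gas phase.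

Next, keep the geometries and change the level. Across the four levels, the barrier in electronic energy above the reactant at its lowest located minimum in the gas phase, always with the saddle point and the minima on both sides as optimised at B3LYP-D3(BJ)/def2-SVP, comes to 35.1 kcal/mol at B3LYP-D3(BJ)/def2-SVP, 35.3 kcal/mol at B3LYP-D3(BJ)/6-31G(d), 39.1 kcal/mol at M06-2X/def2-TZVP and 39.9 kcal/mol at ωB97M-V/def2-TZVP. Counting from the geometry's own level, going from B3LYP-D3(BJ)/def2-SVP to B3LYP-D3(BJ)/6-31G(d)//B3LYP-D3(BJ)/def2-SVP, in electronic energy in the gas phase, moves the barrier, counted from the reactant at its lowest located minimum, by 0.2 kcal/mol, which counts as about the same. From that same starting point, going from B3LYP-D3(BJ)/def2-SVP to M06-2X/def2-TZVP//B3LYP-D3(BJ)/def2-SVP, in electronic energy in the gas phase, raises the barrier, counted from the reactant at its lowest located minimum, by 4.0 kcal/mol.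

Last, where the step leads. The step has a reaction energy of 2.1 kcal/mol in electronic energy between the minima at the two ends of the path at ωB97M-V/def2-TZVP//B3LYP-D3(BJ)/def2-SVP in the gas phase. The same step has a reaction energy of -2.8 kcal/mol in electronic energy between the minima at the two ends of the path at B3LYP-D3(BJ)/def2-SVP in the gas phase.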